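I start at the reactant end, with the two partners as drawn. The reaction is `COC(=O)Oc1ccc[n:3]c1.C[C:7]1(C(F)(F)F)[O:9][O:5]1>>COC(=O)Oc1ccc[n+:3]([O-:9])c1.C[C:7](C(F)(F)F)=[O:5]`. As drawn, from left to right, this step is an oxidation of a pyridine at nitrogen to its N-oxide by a dioxirane.

I read the left side. The pyridine is a six-membered ring. Its ring nitrogen is N3, and N3 has just its two ring neighbours. The side chain on the ring looks the same on both sides of the arrow, so I leave it alone. The dioxirane is a three-membered ring. Its ring atoms are C7, O5 and O9. C7 also carries a methyl group and a trifluoromethyl group. O9 and O5 are bonded to each other, and each of them is bonded to C7.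

Now the right side. O9 stands on N3. N3 bears a positive formal charge and O9 a negative one. C7 keeps its methyl group and its trifluoromethyl group. O5 stays on C7, and O9 has left C7.

I write the changes down. N3-O9 forms. O9-O5 breaks. O9-C7 breaks. O5-C7 rises to a double bond. One oxygen atom goes over from the dioxirane to the pyridine, and that atom is O9. I commit to that reading.

Now I fix what my numbers mean. Unless something else is named, an energy here is an electronic energy at B3LYP-D3(BJ)/def2-SVP in the gas phase and a barrier is counted from the complex of the two partners. By bond order is meant the Wiberg bond order in the IAO basis.

I put my eye on O9. The bonds to read are N3-O9, O9-O5 and O9-C7. In the calculation, at 2% of the stretch of the path in which the bonds change, the electronic energy at B3LYP-D3(BJ)/def2-SVP in the gas phase is 4.8 kcal/mol above the complex of the two partners, with N3-O9 at 2.23 Å (bond order 0.10), O9-O5 at 1.56 Å (0.86), O9-C7 at 1.37 Å (0.95).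

I move on to the saddle point. Where on the stretch does the transition state lie? The transition state is reached at 38% of the stretch of the path in which the bonds change. How high does it stand? The climb comes out as a barrier of 10.4 kcal/mol at B3LYP-D3(BJ)/def2-SVP in the gas phase, in electronic energy, above the complex of the two partners. Beside it I set a barrier of 19.4 kcal/mol at ωB97M-V/def2-TZVP//B3LYP-D3(BJ)/def2-SVP in the gas phase, in electronic energy, above the complex of the two partners.

Is that transition state early or late? At the transition state the three forming and breaking bonds stand, on average, at 34% of their change in bond order; under 40% counts as early and over 60% as late, so it is early; the per cent of the stretch measures something else, the place on the way. How does O9-C7 stand there against N3-O9? At the transition state, O9-C7 is less advanced than N3-O9. And O9-C7 against O9-O5? O9-O5 is further along than O9-C7 at the transition state.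

Two bonds at O9 have to break. Do O9-O5 and O9-C7 change together or one after the other? Along the path O9-O5 changes before O9-C7. Where along the stretch does O9-O5 reach the middle of its change? O9-O5 is half changed at 36% of the stretch of the path in which the bonds change. And O9-C7? O9-C7 is half changed at 61% of that stretch. And the forming bond N3-O9? N3-O9 is half changed at 46% of that stretch. The path has a single stage.

I go on toward the right side of the arrow. The bonds to read again are N3-O9, O9-O5 and O9-C7. Then, at 97% of the stretch of the path in which the bonds change, the electronic energy at B3LYP-D3(BJ)/def2-SVP in the gas phase is 28.7 kcal/mol below the complex of the two partners, with N3-O9 at 1.27 Å (bond order 1.23), O9-O5 at 2.55 Å (0.05), O9-C7 at 2.13 Å (0.12). At 97% of that stretch the path is not yet at its end: the energy there lies 5.7 kcal/mol above the minimum at the product end of the path. The calculation gives a -34.4 kcal/mol reaction energy at B3LYP-D3(BJ)/def2-SVP in the gas phase, in electronic energy, between the minima at the two ends of the path.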